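The first reactant, `Fc1ccc([C:1]#[N+:5][CH2-:4])cc1`, carries a para-fluorophenyl ring on C1. C1 is drawn with a triple bond to the positively charged N5, and N5 is bonded in turn to the methylene carbon C4, which bears the formal negative charge. The second reactant, `CC(=O)[C:9]#[CH:3]`, is an alkyne. Its terminal carbon C3 carries only a hydrogen, while its inner carbon C9 carries an acetyl group. In the product, `CC(=O)[C:9]1=[CH:3][C:1](c2ccc(F)cc2)=[N:5][CH2:4]1`, these atoms are joined in a five-membered ring made up of C1, C3, C9, C4 and N5.

Comparing the two sides of the reaction shows what has to happen. C1-C3 forms between the aryl-bearing carbon and the unsubstituted end of the alkyne. C4-C9 forms between the methylene carbon and the acetyl-bearing carbon. The alkyne bond C3-C9 and the C1-N5 bond, both drawn triple in the reactants, are drawn double in the ring. The aryl group stays on C1 and the acetyl group stays on C9, so neither substituent moves.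

The drawings leave several questions open. Do the two ring-closing bonds change together or one after the other? Where on the path does the transition state lie? How high is the barrier, and how is the energy distributed along the way to the ring?

The conventions come before the numbers. For the energies, the level is B3LYP-D3(BJ)/def2-SVP in the gas phase and the energies are given in electronic energy, unless something else is named; a barrier is counted from the complex of the two partners. For the electronic description, the bond orders are of Wiberg's kind, in the IAO basis and the charges are IAO charges.

The height of the climb is taken up at once. The path's own level yields a barrier of 4.7 kcal/mol in electronic energy above the complex of the two partners at B3LYP-D3(BJ)/def2-SVP in the gas phase. A single-point energy on the same geometries yields a barrier of 6.8 kcal/mol in electronic energy above the complex of the two partners at ωB97M-V/def2-TZVP//B3LYP-D3(BJ)/def2-SVP in the gas phase. As for the position of this saddle point, the transition state lies at 26% of the stretch of the path in which the bonds change.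

Beyond the saddle point the two carbon-carbon contacts are the thing to watch, one at each end of the three-atom unit C1, N5 and C4. How long is each of them near the middle of the stretch, and how much bond order does each carry there? According to the computed path, 51% into the stretch of the path in which the bonds change, the electronic energy at B3LYP-D3(BJ)/def2-SVP in the gas phase stands at 2.4 kcal/mol below the complex of the two partners; C1-C3 is 1.99 Å long (bond order 0.60), C4-C9 is 2.46 Å long (0.32).

The next place to look is the product end of the stretch. What matters there is how each of the two ring bonds stands against an ordinary carbon-carbon single bond, and where the energy stands once the ring is in place. In the calculation, 97% into that stretch the energy stands at -66.9 kcal/mol; C1-C3 is 1.55 Å long (bond order 1.04), C4-C9 is 1.62 Å long (0.93).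

The question of sequence remains, and it is settled by following each bond's own progress over the whole stretch. For the bond at the aryl-bearing carbon, C1-C3 is half changed at 48% of the stretch of the path in which the bonds change. For the bond at the methylene carbon, C4-C9 is half changed at 65% of that stretch. On the sequence of the two ring closures, along the path C1-C3 changes before C4-C9.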